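The problem concerns the rearrangement `C[C:8](N)([CH:6]=O)[CH:1]=[CH2:4]>>C/[C:8](N)=[CH:1]\[CH2:4][CH:6]=O`, in which one molecule gives one molecule. How high is the barrier, and what is the reaction energy? The convention for the answer is this: barriers are counted from the reactant as the data set optimised it on its own; unless something else is named they are given in electronic energy, in the gas phase, at B3LYP-D3/TZVP. The RGD1 data set gives the energies, at B3LYP-D3/TZVP; ours, on the set's geometries, are the bond orders and charges, at B3LYP-D3(BJ)/def2-SVP; the set assigned the saddle point to this reaction with a trained classifier, and it reports no path followed from it at a DFT level.

The solution begins with the drawn structures. In the reactant `[CH2:4]=[CH:1][C:8](C)(N)[CH:6]=O`, C8 is a carbon with four carbon or nitrogen neighbours: a methyl group, an amino group, the formyl carbon C6 and the vinyl carbon C1, which is doubly bonded to the terminal carbon C4. In the product `C/[C:8](N)=[CH:1]\[CH2:4][CH:6]=O`, the formyl carbon C6 is bonded to C4, and the double bond stands between C8 and C1. Comparison of the two pictures fixes the bookkeeping. C8-C6 breaks. C6-C4 forms. C8-C1 rises to a double bond. C1-C4 drops to a single bond. The four reacting atoms C8, C1, C4 and C6 make up a ring of four atoms at the transition state, and the oxygen, the nitrogen and the methyl group keep their bonds.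

The first question is what kind of saddle point such a formyl shift has. The forecaster reasoned that a formyl carbon with its carbonyl group in place is a poor partner for a tight four-centre arrangement. It expected both changing sigma bonds to be stretched beyond ordinary single-bond length. The forecaster thought that the product would lie below the reactant, and it expected the forming bond to be a little shorter than the breaking one. The calculation gives, for the saddle point, lengths of 1.98 Å for C6-C4 and 2.05 Å for C8-C6 at the transition state. On the forming bond: the forecast of 2.18 Å for C6-C4 was 0.20 Å too long. On the breaking bond: the forecast of 2.25 Å for C8-C6 was 0.20 Å too long.

The second question is how the bonding is shared out in the four-membered ring. For what comes next, by bond order is meant the Wiberg bond order in the IAO basis, by charge the IAO charge, at B3LYP-D3(BJ)/def2-SVP on the data set's geometries. The calculation gives a C6-C4 bond order of 0.52 at the transition state and a C8-C6 bond order of 0.39. The carbon chain between them shows a C8-C1 bond order of 1.29 and a C1-C4 bond order of 1.45. As to the position of this picture between the two sides, the saddle point is central, and on average the two forming and breaking bonds stand at 56% of their change in bond order at the transition state. For the four changing bonds the calculation gives a synchronicity of 0.94 at the transition state.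

The third question is the height of the barrier. The forecaster argued that the nitrogen lone pair would feed electron density into the orbital developing on C8. In the forecaster's view the neighbouring alkene and the methyl group would add to this support, and the oxygen should stabilise the formyl fragment. It reasoned that this pairing should bring the barrier below that of an unassisted alkyl shift, but that one sigma bond would be close to severed while the new one was still weak. The calculation gives a barrier in electronic energy at B3LYP-D3/TZVP in the gas phase (above the reactant as the data set optimised it on its own) that comes to 71.2 kcal/mol. On the barrier: the blind forecast of 33.0 kcal/mol for the barrier in electronic energy at B3LYP-D3/TZVP in the gas phase (above the reactant as the data set optimised it on its own) was 38.2 kcal/mol too low.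

The last question is the energy balance between the two sides. The calculation gives a -7.8 kcal/mol reaction energy in electronic energy at B3LYP-D3/TZVP in the gas phase (between the molecules of the two sides, each as the data set optimised it on its own). For the back reaction it gives a reverse barrier in electronic energy at B3LYP-D3/TZVP in the gas phase (above the product as the data set optimised it on its own) that comes to 78.9 kcal/mol.

Answer: a barrier of 71.2 kcal/mol in electronic energy at B3LYP-D3/TZVP in the gas phase (above the reactant as the data set optimised it on its own); a reaction energy of -7.8 kcal/mol in electronic energy at B3LYP-D3/TZVP in the gas phase (between the molecules of the two sides, each as the data set optimised it on its own).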